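The forecaster judged the alkyne in `c1c(ccc(c1)-n1ncc2C[C@]3([C@H]([C@@H](C[C:2]#[CH:8])CCC3)O)C=Cc12)F.c1cc(F)ccc1C[N:7]=[N+:1]=[N-:9]>>[c:2]1(C[C@@H]2[C@@H]([C@@]3(C=Cc4c(C3)cnn4-c3ccc(F)cc3)CCC2)O)[n:9][n:1][n:7]([cH:8]1)Cc1ccc(F)cc1` to be unactivated, with only a saturated methylene group on it. The forecaster was given the structures, the bonds that change, the method and the questions, but no number. Read left to right, the step is a cycloaddition of an azide to a terminal alkyne that gives the 1,4-triazole.

In the substrate a cyclohexane ring carries the hydroxyl group, the methylene group that bears the alkyne, and the spiro centre of a second six-membered ring. That second ring is fused to a pyrazole ring with a fluorophenyl group on nitrogen. The alkyne ends in C8, which bears hydrogen, and its inner carbon C2 is bonded to the methylene group. In the fluorobenzyl azide the benzyl carbon is bonded to N7, N1 is the middle nitrogen and N9 the terminal one. C8-N7 forms and C2-N9 forms. The product carries a new five-membered triazole ring between the side chain and the fluorobenzyl group.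

The forecaster thought the benzyl group would leave the azide almost unperturbed. The fluorine atom and the spiro framework should be too remote to matter. The forecaster reasoned that the cost would lie in bending both the azide and the alkyne. It expected no polar assistance to offset that cost. The forecaster argued that the two partners would attract each other before reaction and that part of this attraction would be lost at the ordered transition state. That loss should raise the barrier somewhat. The forecaster reasoned that the substituted carbon C2 would be the more hindered site for the terminal nitrogen N9. The unhindered terminal carbon C8 could be approached more closely even by the substituted nitrogen N7. It expected C8-N7 to be the shorter of the forming bonds and C2-N9 the longer.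

Both geometries and energies stem from OrbMol v2, a neural network potential. The potential was fitted to ωB97M-V with def2-TZVPD. A small network taught on related steps at the potential's target DFT level corrected geometries and energies alike. Barriers count from the complex of both partners, as gas-phase electronic energy. The step carries a barrier that comes to 25.5 kcal/mol. The blind forecast of 24.0 kcal/mol for the barrier turned out 1.5 kcal/mol too low. For the whole step the computation returns a -67.4 kcal/mol reaction energy, from one end of the path to the other. The barrier counts from one arrangement and conformer of the partners, and a lower one may exist.

Charges and Wiberg bond orders come from GFN2-xTB. The new contacts show a C8-N7 bond order of 0.25 at the saddle and a C2-N9 bond order of 0.26. Between the alkyne carbons stands a C8-C2 bond order of 2.58. The azide chain has an N7-N1 bond order of 1.46 and an N1-N9 bond order of 2.08.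

The product has C8-N7 at 1.35 Å at the product end of the path and C2-N9 measuring 1.36 Å at the end of the path. The saddle point itself has C8-N7 at 2.14 Å in the transition structure. The guess of 2.07 Å for C8-N7 came out 0.07 Å too short. For the inner alkyne carbon, the optimised structure has C2-N9 at 2.16 Å in the transition state. The guess of 2.20 Å for C2-N9 ended up 0.04 Å too long.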